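`NC([C:4](O)=[O:3])[CH:7]([OH:5])[CH2:1]N`

C4 is a carboxyl carbon: it carries the carbonyl oxygen O3 and a hydroxyl group. C7 is a carbinol carbon: it carries the hydroxyl oxygen O5 with its hydrogen H5, and the aminomethyl carbon C1. One carbon bearing an amino group links C4 and C7.

The reaction as drawn is `NC([C:4](O)=[O:3])[CH:7]([OH:5])[CH2:1]N>>NC([C:4](O)([OH:3])[CH2:1]N)[CH:7]=[O:5]`. Two bonds form, C1-C4 and O3-H5, and two break, C7-C1 and O5-H5. C7-O5 rises to a double bond and C4-O3 drops to a single bond. The aminomethyl carbon leaves C7 for C4, and H5 leaves O5 for O3. At the transition state C1, C4, O3, H5, O5 and C7 form a ring of six atoms.

How should such a step run? The forecaster reasoned that the hydroxyl group on C4 would make that carbon a poor acceptor for a migrating alkyl group. It thought that the primary aminomethyl carbon C1 would have no special ability to bridge. The forecaster expected the product to lie above the reactant. That should make the transition state late. From these three points the forecaster inferred the height of the barrier.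

The forecaster pictured a single saddle organised by the shift of C1. C1-C4 would change before C7-C1. The transfer of H5 from O5 to O3 should trail behind and finish past the saddle. That gap between heavy-atom motion and proton motion was expected to give a path in two stages.

For the energies ahead, barriers are counted from the minimum at the reactant end of the path; unless something else is named they are given in electronic energy, in the gas phase, at B3LYP-D3(BJ)/def2-SVP. For the bonds, bond orders are Wiberg bond orders in the IAO basis and charges are IAO charges. The atoms to watch are C1, C4, O3 and H5. At 1% of the stretch of the path in which the bonds change the electronic energy at B3LYP-D3(BJ)/def2-SVP in the gas phase is 16.8 kcal/mol above the minimum at the reactant end of the path, with C1-C4 at 2.59 Å (bond order 0.01), O3-H5 at 1.73 Å (0.09), C7-C1 at 1.72 Å (0.88), O5-H5 at 0.98 Å (0.77).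

Where does the transition state lie? The transition state comes at 53% of the stretch of the path in which the bonds change. The blind forecast that the transition state would be late holds: the four forming and breaking bonds have made 62% of their change in bond order at the transition state, on average: by that measure (under 40% early, over 60% late) it is late; where it lies on the way, in per cent of the stretch, is another measure.

How high is it? The calculation gives a barrier of 73.1 kcal/mol in electronic energy above the minimum at the reactant end of the path at ωB97M-V/def2-TZVP//B3LYP-D3(BJ)/def2-SVP in the gas phase. Beside that stands a barrier of 65.2 kcal/mol in electronic energy above the minimum at the reactant end of the path at B3LYP-D3(BJ)/def2-SVP in the gas phase. The blind forecast of 52.0 kcal/mol for the barrier in electronic energy above the minimum at the reactant end of the path at B3LYP-D3(BJ)/def2-SVP in the gas phase lies 13.2 kcal/mol under the calculated value.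

Do the bonds change together or one after the other? Along the path O5-H5 changes before C1-C4, and along the path O5-H5 and O3-H5 change together. So the forecast that the transfer of H5 would trail behind does not hold. As for the two carbon-carbon bonds at C1, the blind forecast that C1-C4 would change before C7-C1 along the path stays open: the calculation does not settle it. On the shape of the path, the forecast that the path would run in two stages does not hold: along the path the bonds change in one stage.

Now C7-C1 and O5-H5 are the bonds to read. At 100% of the stretch of the path in which the bonds change the electronic energy at B3LYP-D3(BJ)/def2-SVP in the gas phase is 38.8 kcal/mol above the minimum at the reactant end of the path, with C1-C4 at 1.78 Å (bond order 0.82), O3-H5 at 0.98 Å (0.78), C7-C1 at 2.53 Å (0.03), O5-H5 at 1.78 Å (0.08). The point at 100% of that stretch is not the path's end: its energy stands 25.5 kcal/mol above the minimum at the product end of the path. The step carries a 13.3 kcal/mol reaction energy in electronic energy between the minima at the two ends of the path at B3LYP-D3(BJ)/def2-SVP in the gas phase.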